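In the reaction `CCC/[C:2](C)=[S+:8]/[O-:4].C1CC1[C:9]#[CH:1]>>CCC[C@:2]1(C)[S:8][O:4][CH:1]=[C:9]1C1CC1`, C2 carries a propyl group and a methyl group, C9 carries a cyclopropyl group, and C1 carries one hydrogen. One reactant, `CCC/[C:2](C)=[S+:8]/[O-:4]`, is a thiocarbonyl oxide: C2 is doubly bonded to S8, S8 is bonded to O4, and the drawing places a formal positive charge on S8 and a formal negative charge on O4. Across the carbon-sulfur double bond, the propyl group stands trans to O4 and the methyl group stands cis to it. C2, S8 and O4 make up a chain of three atoms, with C2 and O4 as its two ends. The other reactant, `C1CC1[C:9]#[CH:1]`, is cyclopropylacetylene, a terminal alkyne. Its triple bond joins C9, the substituted carbon, to C1, the terminal carbon, and its three-membered ring is attached to C9 through one ring carbon.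

The two ends of the chain add across the triple bond in one step. C2-C9 forms and O4-C1 forms. In the same step, C2-S8 drops to a single bond and C9-C1 drops to a double bond. The product is `CCC[C@:2]1(C)[S:8][O:4][CH:1]=[C:9]1C1CC1`, which carries no formal charges. Its ring has five atoms, in the order C2, S8, O4, C1, C9, and C9 is bonded back to C2. S8 sits between C2 and O4 in this ring. C2 is a ring carbon that holds the propyl group, the methyl group, S8 and C9, and the product is drawn with one configuration at this stereocentre. C9 keeps the intact cyclopropyl group and is doubly bonded to C1. C1 keeps its hydrogen and is bonded to O4.

As drawn, this reaction is a 1,3-dipolar cycloaddition of a sulfine (a thiocarbonyl oxide) to an alkyne; a card of that class is counted over 33 such reactions that we have computed ourselves, each with a path that joins its two ends; all of them are computed here along the path that bonds the substituted carbon of the alkyne to the carbon end of the dipole, and vary in the group trans to the oxygen on the thiocarbonyl S-oxide's methyl-bearing carbon and in the group on the triple bond; this reaction, of which the same holds, is not among them. At ωB97M-V/def2-TZVP//B3LYP-D3(BJ)/def2-SVP in the gas phase, all energies are electronic; a barrier counts from the separated molecules. The card's median barrier, 19.5 kcal/mol, serves as the estimate for this reaction; eight of ten of the card's barriers lie between 17.0 kcal/mol and 23.7 kcal/mol. As an estimate for a member left out, the median of the others has a mean absolute error of 1.9 kcal/mol; for 64% of the members it lies within two kcal/mol. Computed for this reaction itself, the barrier is 26.8 kcal/mol. That lies over the upper end of the span of the card's middle eight tenths. At 7.3 kcal/mol too low, the estimate's miss is larger than the card's mean error of 1.9 kcal/mol. At the saddle point, for C2-C9 eight of ten of the card's reactions have 2.32 Å to 2.54 Å; their median, the estimate, is 2.41 Å, and the calculation gives 2.31 Å, 0.10 Å from it; for O4-C1 eight of ten of the card's reactions have 1.90 Å to 2.04 Å; their median, the estimate, is 1.97 Å, and the calculation gives 2.05 Å, 0.08 Å from it. C2-C9 is the longer of the two forming bonds in the card's estimate and in the calculation alike. By how far its bonds have changed, this is an early transition state.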